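On the drawn structures, `O(C[CH:6]=[CH2:5])c1c(cc(F)c(Cl)[c:8]1)C(c1cncnc1)=O>>[CH2:5]1[c:8]2c(OC[CH:6]1)c(C(=O)c1cncnc1)cc(F)c2Cl`, a chlorine atom and the ether oxygen sit on the two ring carbons next to C8, which carries the open valence and no hydrogen. That same oxygen bears a methylene group, and this methylene is bonded to C6, the inner carbon of the alkene; C5 is its terminal carbon. Elsewhere on the ring stand a fluorine atom and a ketone carbonyl joined to a pyrimidine ring. In kind, the step is an attack of an aryl radical on an allyl group that makes a six-membered ring. Among the changes the drawings require, C5-C8 forms and C5-C6 turns into a single bond; in the product, the open valence stands on C6. The new ring holds C8, the oxygen-bearing ring carbon, the oxygen, the methylene, C6 and C5.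

How far apart are C5 and C8 in the transition state, and how far has the alkene bond stretched there? The calculated transition state has C5-C8 of length 2.33 Å at the saddle point and a C5-C6 distance of 1.34 Å at the saddle point. The flanking structures give, for the alkene bond, a C5-C6 distance of 1.32 Å at the reactant end of the path and a C5-C6 distance of 1.48 Å at the product end of the path. The same product structure shows C5-C8 at 1.51 Å at the path's end.

How large is the barrier, and how does the energy of the product compare with that of the reactant? The energies share one convention: values are gas-phase electronic energy, measured from the minimum on the reactant side. A neural network potential named OrbMol v2 gave energies and coordinates. The calculation gives the closure a barrier of 4.8 kcal/mol. For the step as a whole, it gives a reaction energy of -41.9 kcal/mol, between the minima at either end. The path was followed from a single starting conformer. The potential mimics ωB97M-V with def2-TZVPD.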